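Which bonds have to be made here, and which broken? Read them off the reaction as drawn: `COc1cccc([C:2](=[O:4])[CH:5]=[C:9]=[O:7])c1.FC(F)(F)[CH:6]=[O:3]>>COc1cccc([C:2]2=[CH:5][C:9](=[O:7])[O:3][C@H:6](C(F)(F)F)[O:4]2)c1`. As drawn, from left to right, this step is a [4+2] cycloaddition of an alpha-oxoketene with a carbonyl compound to a 1,3-dioxin-4-one.

Two bonds have to be made, O4-C6 and C9-O3, and no bond on the drawing has to break. Now, what are you starting from? One molecule, `COc1cccc([C:2](=[O:4])[CH:5]=[C:9]=[O:7])c1`, is an aryl ketone. Its C2 carries O4 as a carbonyl oxygen and also a benzene ring with a methoxy group meta to C2. On its other side C2 is joined to C5, which bears one hydrogen and is doubly bonded to C9, the ketene carbon that carries O7. So the chain of O4, C2, C5 and C9 has two open ends, O4 and C9. The other molecule, `[O:3]=[CH:6]C(F)(F)F`, is trifluoroacetaldehyde: C6 bears one hydrogen and a trifluoromethyl group, and O3 is its carbonyl oxygen.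

Which end meets which atom? O4 meets C6, and C9 meets O3. And what happens along the chain and in the aldehyde? O4-C2 drops to a single bond, C2-C5 rises to a double bond, C5-C9 drops to a single bond, and C6-O3 drops to a single bond. What is new in the product? A six-membered ring of C2, C5, C9, O3, C6 and O4. C9 now bears O7 as a carbonyl oxygen and O3 as a ring oxygen, and C6, between the two ring oxygens, is a stereocentre drawn with one configuration.

The geometries come from B3LYP-D3(BJ)/def2-SVP; the barriers, electronic energies in the gas phase, count from the complex of the two partners. Counted from the separated molecules this step's barrier at B3LYP-D3(BJ)/def2-SVP is negative, -3.7 kcal/mol: the two first bind to a complex 10.8 kcal/mol below them, and the saddle point still lies below where they started; so the barriers here count from that complex. The depth of the complex is no sharp number here: in a double-zeta basis close partners borrow each other's basis functions, and that lowers both the complex and the transition state by a few kcal/mol against the separated molecules. The barrier of this step: 7.1 kcal/mol at B3LYP-D3(BJ)/def2-SVP; 7.8 kcal/mol at B3LYP-D3(BJ)/def2-TZVP; the move, +0.7 kcal/mol. Its class, 248 steps computed alike, has a median of +1.7 kcal/mol for that change, with eight of ten from +0.8 kcal/mol to +2.4 kcal/mol: this step lies under the lower end of that span. Add the class's median to a barrier at B3LYP-D3(BJ)/def2-SVP: in eight of ten or more of these steps the sum lay within 0.9 kcal/mol of the barrier at B3LYP-D3(BJ)/def2-TZVP; on a next step of the class allow for as much. For this step the sum is 8.8 kcal/mol and the barrier at B3LYP-D3(BJ)/def2-TZVP 7.8 kcal/mol: 1.0 kcal/mol apart, outside the allowance; taken as it is, the barrier at B3LYP-D3(BJ)/def2-SVP misses that at B3LYP-D3(BJ)/def2-TZVP by 0.7 kcal/mol; this step is one of the 248 steps counted.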